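Look with me at the drawn structure, `C[C@@:5]12[C@H](C(=O)C(F)(F)F)C[C@@H:4]([N:2]=[N:6]1)[N:1]=[N:8]2`, and start with what sits on the reacting atoms. C5 carries a methyl group, and its carbon neighbour carries a trifluoroacetyl group. C4 carries one hydrogen, and its carbon neighbour is a methylene group. Between C5 and C4 run three bridges of two atoms each: N6 and N2, N8 and N1, and the two carbons you have just met. Each nitrogen bridge is drawn with a double bond.

Which bonds must change? Trace the labels through the reaction, `C[C@@:5]12[C@H](C(=O)C(F)(F)F)C[C@@H:4]([N:2]=[N:6]1)[N:1]=[N:8]2>>C[C:5]1=[N:6][N:2]=[CH:4]C[C@H]1C(=O)C(F)(F)F.[N:1]#[N:8]`. Two bonds break: C5-N8 and N1-C4. The bridge of N8 and N1 leaves as dinitrogen, `[N:1]#[N:8]`, and N8-N1 becomes its triple bond. What about the bridge that stays? N6 remains on C5 and N2 remains on C4. C5-N6 rises to a double bond, C4-N2 rises to a double bond, and N2-N6 drops to a single bond. You are left with a ring of six atoms, `CC1=NN=CC[C@H]1C(=O)C(F)(F)F`, and the trifluoroacetyl group is still on its carbon.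

How high is the barrier on the way to that ring? And how far does its value differ from one level to another? You need to know where the structures come from. The saddle point and the minima on both sides were optimised at B3LYP-D3(BJ)/def2-SVP, and every other level here is a single point on those geometries. Take one convention along with you: what follows is electronic energy at B3LYP-D3(BJ)/def2-SVP in the gas phase wherever nothing else is named, with each barrier counted from the reactant at its lowest located minimum.

Now the shifts, one level at a time. To begin with, going from B3LYP-D3(BJ)/def2-SVP to M06-2X/def2-TZVP//B3LYP-D3(BJ)/def2-SVP, in electronic energy in the gas phase, raises the barrier, counted from the reactant at its lowest located minimum, by 1.8 kcal/mol. Next in line, going from B3LYP-D3(BJ)/def2-SVP to PBE0-D3(BJ)/def2-TZVP//B3LYP-D3(BJ)/def2-SVP, in electronic energy in the gas phase, raises the barrier, counted from the reactant at its lowest located minimum, by 2.6 kcal/mol. The third single point completes the set: going from B3LYP-D3(BJ)/def2-SVP to ωB97X-D/def2-TZVP//B3LYP-D3(BJ)/def2-SVP, in electronic energy in the gas phase, raises the barrier, counted from the reactant at its lowest located minimum, by 3.4 kcal/mol.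

And the barriers themselves? Start where the geometries were found: the calculation gives a 9.3 kcal/mol barrier in electronic energy above the reactant at its lowest located minimum at B3LYP-D3(BJ)/def2-SVP in the gas phase. The first single point yields an 11.1 kcal/mol barrier in electronic energy above the reactant at its lowest located minimum at M06-2X/def2-TZVP//B3LYP-D3(BJ)/def2-SVP in the gas phase. The second comes out at an 11.9 kcal/mol barrier in electronic energy above the reactant at its lowest located minimum at PBE0-D3(BJ)/def2-TZVP//B3LYP-D3(BJ)/def2-SVP in the gas phase. The third returns a 12.7 kcal/mol barrier in electronic energy above the reactant at its lowest located minimum at ωB97X-D/def2-TZVP//B3LYP-D3(BJ)/def2-SVP in the gas phase.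

What about the two ends of the step, the bridged reactant on one side and the ring with dinitrogen on the other? How much energy separates them at each level? For the level of the geometries, you have a reaction energy of -34.8 kcal/mol in electronic energy between the separate, relaxed molecules of the two sides at B3LYP-D3(BJ)/def2-SVP in the gas phase. Next comes a reaction energy of -40.1 kcal/mol in electronic energy between the separate, relaxed molecules of the two sides at M06-2X/def2-TZVP//B3LYP-D3(BJ)/def2-SVP in the gas phase. Then you meet a reaction energy of -30.3 kcal/mol in electronic energy between the separate, relaxed molecules of the two sides at PBE0-D3(BJ)/def2-TZVP//B3LYP-D3(BJ)/def2-SVP in the gas phase. The set closes with a reaction energy of -38.4 kcal/mol in electronic energy between the separate, relaxed molecules of the two sides at ωB97X-D/def2-TZVP//B3LYP-D3(BJ)/def2-SVP in the gas phase.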